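Which bonds change when this nitrile oxide adds to this alkene, and how high is the computed barrier of the step? Drawn as `C[C:8]#[N+:3][O-:1].COC[CH:9]=[CH2:2]>>COC[C@@H:9]1[C:8](C)=[N:3][O:1][CH2:2]1`, the step has a methyl group on C8 and a methoxymethyl group on C9, while C2 is an unsubstituted methylene end. The step drawn here, read from left to right, is a 1,3-dipolar cycloaddition of a nitrile oxide to an alkene. The nitrile oxide is an open chain of C8, N3 and O1: C8 is triply bonded to the positively charged N3, which bears the negatively charged O1. The alkene has its double bond between C9 and C2. C8-C9 forms between the two carbons, and O1-C2 forms between the oxygen and the methylene end. C8-N3 drops to a double bond, and C9-C2 drops to a single bond. The product is an uncharged ring of five atoms, with C9 as its stereocentre, bearing one hydrogen and the methoxymethyl group. All barriers rest on electronic energies from B3LYP-D3(BJ)/def2-SVP; barriers are heights above the separated molecules; the geometries are those optimised in the gas phase, and a solvent model enters by single-point energies on them. The barrier of this step is 9.1 kcal/mol in the gas phase, 12.3 kcal/mol in a conductor-like polarizable continuum model of acetonitrile: a change of +3.2 kcal/mol. In the class as counted, 1,540 steps, the median of the shifts is +1.6 kcal/mol, and +0.8 kcal/mol to +3.0 kcal/mol is the span of eight in ten; this step belongs to those counted and lies above that span. As for a further step of this class, the estimate of the barrier in the conductor-like model of acetonitrile is the value in the gas phase plus 1.6 kcal/mol, plus or minus 1.4 kcal/mol, the farthest that the span runs from its median; the margin is on the shift alone, not on how true the continuum model is; with 1.4 kcal/mol of margin on 1.6 kcal/mol, eight cases of ten share the sign of the shift, while its size runs from +0.8 kcal/mol to +3.0 kcal/mol. With this step's own numbers the rule reads 9.1 kcal/mol plus 1.6 kcal/mol, or 10.7 kcal/mol, while the conductor-like model of acetonitrile gives 12.3 kcal/mol, a distance of 1.6 kcal/mol, outside the margin; without the 1.6 kcal/mol of the rule the gap is 3.2 kcal/mol.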